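Which bonds does this step make and break, and which groups sit at its reacting atoms?

On the left side, `CCC[C@@H:5]([CH2:8]C)[O:3][C:6](SC)=[S:1]`, C5 carries a propyl chain and one hydrogen besides its bonds to O3 and C8, and it is a stereocentre as drawn. C8 carries a methyl group, H8 and one further hydrogen. O3 links C5 to C6, and C6 bears the methylsulfanyl group and a double bond to S1. This molecule is a xanthate ester. The right side holds two molecules, `CCC/[CH:5]=[CH:8]\C` and `CS[C:6](=[O:3])[SH:1]`. As drawn, from left to right, this step is a Chugaev elimination.

The alkene is cis, with a propyl group on C5 and a methyl group on C8. The other product is a dithiocarbonic acid monoester whose C6 carries a carbonyl oxygen, O3, and a thiol group, S1 with the former H8. Two bonds are gone on the product side: H8-C8 breaks and C5-O3 breaks. One new bond stands there: H8-S1 forms. C8-C5 rises to a double bond, O3-C6 rises to a double bond, and C6-S1 drops to a single bond. At the transition state the reacting atoms form a ring of six atoms: H8, C8, C5, O3, C6 and S1.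

By reaction energy is meant the difference between the separate, relaxed molecules of the two sides; electronic energies in the gas phase are used throughout; the two levels differ in how the energy is computed, not in the structures: the geometries are those of B3LYP-D3(BJ)/def2-SVP. This step's reaction energy is 16.0 kcal/mol at B3LYP-D3(BJ)/def2-SVP and 10.8 kcal/mol at B3LYP-D3(BJ)/def2-TZVP; the shift is -5.2 kcal/mol. In this class, with 224 steps counted, the same change of level shifts the reaction energy by -6.0 kcal/mol in the median, by -7.4 kcal/mol to -5.0 kcal/mol in eight of ten; this step is not among those counted; it lies inside that span. On a further step of the class, take 6.0 kcal/mol off the value at B3LYP-D3(BJ)/def2-SVP, and the result estimates that step's reaction energy at B3LYP-D3(BJ)/def2-TZVP, with a margin of 1.4 kcal/mol (how far that span reaches from its median); such a margin covers the move from one level to the other and says nothing of the error left at the second. Applied to this step, the rule turns 16.0 kcal/mol into 10.0 kcal/mol (less 6.0 kcal/mol); at B3LYP-D3(BJ)/def2-TZVP the calculation gives 10.8 kcal/mol; the difference, 0.8 kcal/mol, is inside the margin; the rule aside, 5.2 kcal/mol separates the value at B3LYP-D3(BJ)/def2-SVP from the value at B3LYP-D3(BJ)/def2-TZVP.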